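Both paths start from the same two molecules, `[CH:1]#[N+:3][O-:6]` and `C[C:7]1=[CH:2]CCCC1=O`. One carries the three-atom chain C1, N3, O6, with a formal positive charge on N3 and a formal negative charge on O6. The other is a six-membered ring with a double bond between C7 and C2. C7 bears a methyl group and is joined to the ketone carbon of the ring, while C2 carries a hydrogen and is joined to a ring methylene group.

Whichever way the two molecules meet, the ends of the chain, C1 and O6, each take a new bond to one carbon of that double bond. Two bonds form, C2-C7 drops to a single bond, C1-N3 drops from a triple to a double bond, and a new five-membered ring closes onto the six-membered one, sharing C7 and C2. On both paths the reacting atoms form a ring of five atoms at the transition state.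

What differs is which end goes to which carbon. On path 2, drawn as `[CH:1]#[N+:3][O-:6].C[C:7]1=[CH:2]CCCC1=O>>C[C@@:7]12C(=O)CCC[C@@H:2]1[CH:1]=[N:3][O:6]2`, C1-C2 forms and O6-C7 forms: the oxygen ends up on the carbon with the methyl group, in `C[C@]12ON=C[C@H]1CCCC2=O`. On path 1, drawn as `[CH:1]#[N+:3][O-:6].C[C:7]1=[CH:2]CCCC1=O>>C[C@:7]12C(=O)CCC[C@H:2]1[O:6][N:3]=[CH:1]2`, C1-C7 forms and O6-C2 forms: now C1 is the atom bonded to the methyl-bearing carbon, in `C[C@@]12C=NO[C@@H]1CCCC2=O`. The two products are constitutional isomers. The progress of each bond can be followed in bond order, and by bond order is meant the Wiberg bond order in the IAO basis, at B3LYP-D3(BJ)/def2-SVP. How far have the new bonds come at each transition state, how high is each barrier, and does either path stand apart from the other?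

Take path 2, with its new carbon-carbon bond at C2 and its new carbon-oxygen bond at C7. In the calculation, C1-C2 stands at 34% of its change in bond order at the transition state of path 2, and O6-C7 stands at 18% of its change in bond order. Of the two, C1-C2 is further along than O6-C7 at the transition state of path 2.

Path 1 pairs the atoms the other way, with C1 on the methyl-bearing C7 and O6 on C2. At its saddle point, C1-C7 stands at 30% of its change in bond order at the transition state of path 1, and O6-C2 stands at 27% of its change in bond order.

Now the barriers, with the same two molecules at the start of both paths. The level is ωB97M-V/def2-TZVP//B3LYP-D3(BJ)/def2-SVP in the gas phase and the energies are given in electronic energy, unless something else is named; a barrier is counted from the separated molecules. For the two saddle points, the barrier in electronic energy above the separated molecules at ωB97M-V/def2-TZVP//B3LYP-D3(BJ)/def2-SVP in the gas phase on path 2, 14.4 kcal/mol, and that on path 1, 13.4 kcal/mol, are about the same. Set side by side, the barrier in electronic energy above the separated molecules at ωB97M-V/def2-TZVP//B3LYP-D3(BJ)/def2-SVP in the gas phase of path 1 and that of path 2 lie 1.0 kcal/mol apart, which counts as about the same. Path 1 and path 2 lie too close to name a winner.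

Each path ends in its own isomer, and the next question is how the two sides of each reaction compare. The reaction energy in electronic energy between the separate, relaxed molecules of the two sides at ωB97M-V/def2-TZVP//B3LYP-D3(BJ)/def2-SVP in the gas phase on path 2, -44.6 kcal/mol, and that on path 1, -43.8 kcal/mol, are about the same.

What of the transition states themselves? How much of the bond change has been made when each saddle point is reached? The mean share of their change in bond order that the two forming bonds have made at the transition state of path 2, 26%, and that at the transition state of path 1, 28%, are about the same. Where on the path does each saddle point stand? The transition state is early in both paths. And how evenly do the two forming bonds move on each path? The synchronicity at the transition state of path 1, 0.94, is larger than that at the transition state of path 2, 0.69.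

How do the two barriers look at the level of the optimised structures? The barrier in electronic energy above the separated molecules at B3LYP-D3(BJ)/def2-SVP in the gas phase on path 2, 9.1 kcal/mol, and that on path 1, 9.5 kcal/mol, are about the same.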